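In `C[C:4](=[O:8])[N:1](C=O)[CH3:2]>>C/[C:4]([O:8][CH3:2])=[N:1]\C=O`, the bond to be made is C2-O8 and the bond to be broken is C2-N1. In this step, as in every member of its class, a carbon-oxygen bond forms, a carbon-nitrogen bond breaks, a carbon-nitrogen single bond becomes a double bond and a carbon-oxygen double bond becomes a single bond; the members are steps that start from one molecule, all from two public data sets and recomputed here. The class takes in which changing bonds share an atom and leaves out all else in a structure; in size the members go up to 10 non-hydrogen atoms. The reactant is a neutral imide with two acyl groups on one nitrogen. N1 has three carbon neighbours: the methyl carbon C2, the carbonyl carbon C4 of an acetyl group and the carbon of a formyl group. C4 bears a methyl group, a double bond to O8 and a single bond to N1. O8 is terminal, bonded to C4 alone. C2 carries three hydrogens, and its one bond to a heavy atom is the bond to N1. The atom that has to receive C2 is thus the acetyl oxygen O8, which stands two bonds from N1 through C4. At the saddle point the reacting atoms C2, N1, C4 and O8 form a ring of four atoms. The product is a neutral imidate: N1-C4 rises to a double bond, C4-O8 drops to a single bond, and O8 now bears the methyl carbon C2. N1 now has two neighbours, C4 and the formyl carbon, and this formyl carbon is drawn trans to O8 across the new double bond. The two barriers are taken from the minimum at the reactant end of the path; one level serves throughout, B3LYP-D3(BJ)/def2-SVP in the gas phase, for geometries and harmonic frequencies too; in this class one molecule passes through the saddle point. Zero-point energy is what a molecule's vibrations keep at absolute zero; a barrier takes in its change from starting point to saddle point. For this step the calculation gives 73.3 kcal/mol in electronic energy and 70.5 kcal/mol with zero-point energy: its correction is -2.8 kcal/mol. In the 111 steps counted for this class the median correction is -2.5 kcal/mol, four in five from -2.8 kcal/mol to -1.6 kcal/mol; this step's correction lies at the lower end of that range. An estimate for a further step of the class: its electronic barrier with 2.5 kcal/mol taken off, give or take 0.9 kcal/mol; at least four counted steps in five bear that out. The rule's answer for this step is 70.8 kcal/mol, the calculated barrier 70.5 kcal/mol; they part by 0.3 kcal/mol: inside the margin.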